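Student: When somebody quotes "the barrier" for this cycloaddition, which number do they mean?

Tutor: Start with the drawn structures. The dipole `[CH2:8]=[O+:9][O-:3]` has a methylene carbon C8, a central oxygen O9 with a formal positive charge, and a terminal oxygen O3 with a formal negative charge. The alkene `O=C[C:5](Cl)=[CH2:2]` has an unsubstituted methylene end, C2, while C5 bears a chlorine atom and an aldehyde group. C8-C5 forms and O3-C2 forms in the same step. C8-O9 drops to a single bond, and C5-C2 drops to a single bond. The product `O=CC1(Cl)COOC1` is a five-membered ring that keeps its oxygen-oxygen link.

From the structures alone, the forecaster reasoned that a very reactive dipole meeting this alkene should have a small frontier gap, so the barrier should be low but positive. It reasoned that trading two pi bonds for two sigma bonds should release a great deal of energy, and it thought that the weak peroxide link would hold that release back somewhat.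

Before any energy, the convention: what follows is electronic energy at ωB97M-V/def2-TZVP on geometries from B3LYP-D3(BJ)/def2-SVP in the gas phase wherever nothing else is named, with each barrier counted from the separated molecules. On that convention the saddle point has a barrier of -5.7 kcal/mol in electronic energy above the separated molecules at ωB97M-V/def2-TZVP//B3LYP-D3(BJ)/def2-SVP in the gas phase. The blind forecast of 4.0 kcal/mol for the barrier in electronic energy above the separated molecules at ωB97M-V/def2-TZVP//B3LYP-D3(BJ)/def2-SVP in the gas phase came out 9.7 kcal/mol too high. Across the whole step the calculation finds a reaction energy of -67.0 kcal/mol in electronic energy between the separate, relaxed molecules of the two sides at ωB97M-V/def2-TZVP//B3LYP-D3(BJ)/def2-SVP in the gas phase. As to that quantity, the blind forecast of -52.0 kcal/mol for the reaction energy in electronic energy between the separate, relaxed molecules of the two sides at ωB97M-V/def2-TZVP//B3LYP-D3(BJ)/def2-SVP in the gas phase came out 15.0 kcal/mol too high.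

Now change the kind of energy and keep the same saddle point. With vibrations in the ground state counted, going from electronic energy to electronic energy with zero-point energy at B3LYP-D3(BJ)/def2-SVP in the gas phase raises the barrier, counted from the separated molecules, by 1.6 kcal/mol. For thermal terms, going from electronic energy to enthalpy at B3LYP-D3(BJ)/def2-SVP in the gas phase moves the barrier, counted from the separated molecules, by 1.0 kcal/mol, which counts as about the same. The next kind gives a barrier of 7.8 kcal/mol in free energy (harmonic, 1 atm) above the separated molecules at ωB97M-V/def2-TZVP//B3LYP-D3(BJ)/def2-SVP in the gas phase. Treating the low modes differently gives a barrier of 8.1 kcal/mol in free energy (low modes after Grimme, 1 atm) above the separated molecules at ωB97M-V/def2-TZVP//B3LYP-D3(BJ)/def2-SVP in the gas phase. The standard state of a free energy for dissolved species is a fixed reference concentration of each species, in place of a fixed reference pressure of a gas. With that concentration the same saddle point carries a barrier of 6.2 kcal/mol in free energy (low modes after Grimme, 1 M) above the separated molecules at ωB97M-V/def2-TZVP//B3LYP-D3(BJ)/def2-SVP in the gas phase.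

The last choice is the starting point of the count. The two partners form a complex on their way to the saddle point, and from there the computed climb is a barrier of 0.8 kcal/mol in electronic energy above the complex of the two partners at ωB97M-V/def2-TZVP//B3LYP-D3(BJ)/def2-SVP in the gas phase.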